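The bonds to make and break, in `Brc1ccc([CH2:9][OH:7])cc1.COC[CH:2]=[O:4]>>Brc1ccc([CH:9]=[O:7])cc1.COC[CH2:2][OH:4]`: H9-C2 and H7-O4 form, H9-C9 and O7-H7 break. I read that as two hydrogens on the move. H9 travels from C9 to C2. H7 travels from O7 to O4. C9-O7 gains double-bond character, and C2-O4 drops to a single bond. The alcohol `OCc1ccc(Br)cc1` hands both hydrogens to the aldehyde `COCC=O`.

Now the one change. In this member the group on C9 is 4-bromophenyl. In the other member the alcohol is `[OH:7][CH2:9]c1ncco1`, and the group on C9 is oxazol-2-yl. The aldehyde stays as it was. I note the position: the group sits directly on C9, and C9 is a reacting atom, the one that gives up H9.

I have three questions. What happens to the barrier? How far has each bond come at each transition state? Where does each step end?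

I fix the convention for energies. Unless something else is named, barriers are counted from the separated molecules and given in electronic energy, in the gas phase, at ωB97M-V/def2-TZVP//B3LYP-D3(BJ)/def2-SVP. Now the barrier, member against member: from the oxazol-2-yl member to the 4-bromophenyl member the barrier in electronic energy above the separated molecules at ωB97M-V/def2-TZVP//B3LYP-D3(BJ)/def2-SVP in the gas phase goes down by 6.1 kcal/mol, from 28.2 kcal/mol to 22.1 kcal/mol.

On to the two transition states. Charges are IAO charges and bond orders are Wiberg bond orders in the IAO basis, at B3LYP-D3(BJ)/def2-SVP. Where does each one stand on its path? The transition state is central in both members.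

I take C9 next, the carbon that carries the change. H9 leaves it and heads for C2. How do H9-C9 and H9-C2 compare in each member? At the transition state of the 4-bromophenyl member, H9-C9 and H9-C2 are about equally far along, and at the transition state of the oxazol-2-yl member, H9-C9 and H9-C2 are about equally far along.

Then the second hydrogen, H7, between O7 and O4. How do O7-H7 and H7-O4 compare? H7-O4 and O7-H7 are about equally far along at the transition state of the 4-bromophenyl member, and H7-O4 and O7-H7 are about equally far along at the transition state of the oxazol-2-yl member.

For the oxazol-2-yl member I can also set the bonds of one hydrogen beside those of the other. H9-C2 and H7-O4 are about equally far along at the transition state of the oxazol-2-yl member, and H9-C9 and H7-O4 are about equally far along at the transition state of the oxazol-2-yl member.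

Now I put the two members side by side, bond by bond and atom by atom. The two members are about the same in the share of its change in bond order that H9-C2 has made, the share of its change in bond order that H7-O4 has made, the share of its change in bond order that H9-C9 has made, the share of its change in bond order that O7-H7 has made, the charge on H9, the charge on C9, the charge on O7, the charge on H7, the charge on C2 and the charge on O4, all at the transition state.

That leaves the end of the step. Where does each member finish? The reaction energy in electronic energy between the separate, relaxed molecules of the two sides at ωB97M-V/def2-TZVP//B3LYP-D3(BJ)/def2-SVP in the gas phase for the oxazol-2-yl member, -1.1 kcal/mol, is higher than that for the 4-bromophenyl member, -7.0 kcal/mol.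

I take one more pair of barriers and stop there. The barrier in electronic energy above the separated molecules at B3LYP-D3(BJ)/def2-SVP in the gas phase for the oxazol-2-yl member, 17.6 kcal/mol, is higher than that for the 4-bromophenyl member, 12.4 kcal/mol.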